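Which bonds have to be made and broken to get from the two molecules to the ring in `COC(=O)[C:9]#[N+:4][N-:1]C.c1csc([CH:6]=[O:8])c1>>COC(=O)[C:9]1=[N:4][N:1](C)[C@H:6](c2cccs2)[O:8]1`?

Two bonds have to be made, C9-O8 and N1-C6, and none of the drawn bonds breaks outright. The step drawn here, read from left to right, is a 1,3-dipolar cycloaddition of a nitrile imine to a carbonyl group. The left side holds two molecules. The nitrile imine `C[N-:1][N+:4]#[C:9]C(=O)OC` is an open chain of C9, N4 and N1, drawn with a triple bond C9-N4, a formal plus charge on N4 and a formal minus charge on N1. Its partner `[O:8]=[CH:6]c1cccs1` is an aldehyde on a thiophene ring, and its reacting group is the double bond O8-C6. The right side holds one molecule, `COC(=O)[C:9]1=[N:4][N:1](C)[C@H:6](c2cccs2)[O:8]1`. In it, C9-O8 joins the carbon end of the chain to the aldehyde oxygen, and N1-C6 joins the nitrogen end to the aldehyde carbon. The result is a five-membered ring of C9, N4, N1, C6 and O8. C9-N4 is drawn as a double bond on this side, and the formal charges are gone. O8-C6 drops to a single bond. At C9 sits the methyl ester group, and at N1 a methyl group. C6 bears the thiophene ring and one hydrogen, and in the product it is a stereocentre, drawn as one configuration.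

Throughout this class two molecules become one; both reaction energies are taken between the separate, relaxed molecules of the two sides, the reactant side's energy being taken off the product side's; energies, geometries and harmonic frequencies alike come from B3LYP-D3(BJ)/def2-SVP, gas phase; each species counts as an ideal gas at 1 atm, 298.15 K. In electronic energy the reaction energy is -45.2 kcal/mol, in free energy -26.9 kcal/mol: this step's correction comes to +18.3 kcal/mol. +15.3 kcal/mol is the entropy term by itself: two freely moving molecules have become one, which trades translation and rotation for vibration; beside the entropy term stands +3.0 kcal/mol of zero-point energy and thermal enthalpy. Class aside, over 22,021 computed steps in which two molecules become one, none larger than 28 non-hydrogen atoms, the correction has a median of +18.1 kcal/mol, and four in five lie between +16.1 kcal/mol and +19.7 kcal/mol; for a step whose class is not counted, that gives: electronic reaction energy plus 18.1 kcal/mol, margin 2.0 kcal/mol. That margin comes from the classes counted, most of them cycloadditions, and does not hold for every class: many steps that join two molecules add only about 15 kcal/mol. Counting this class alone, 67 steps give a median correction of +19.0 kcal/mol, four in five between +17.7 kcal/mol and +20.1 kcal/mol; this step's own correction lies inside that range. The reaction energy in free energy of a further step of this class is estimated by its electronic reaction energy plus 19.0 kcal/mol, the margin being 1.3 kcal/mol, as far as that range reaches from the median; what the margin covers is the correction's spread, not the error of a reaction energy. Worked on this step, the rule by the count of molecules gives -27.1 kcal/mol; computed: -26.9 kcal/mol; 0.2 kcal/mol apart, inside the count's margin of 2.0 kcal/mol. With the class known, -45.2 kcal/mol plus 19.0 kcal/mol comes to -26.2 kcal/mol, which leaves 0.7 kcal/mol to the computed -26.9 kcal/mol, inside the class's margin of 1.3 kcal/mol; here the coarser rule comes nearer.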